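Start with what the drawings show. The first partner, `C[N-:9][N+:2]#[C:6]C(F)(F)F`, carries a methyl group on N9 and a trifluoromethyl group on C6. The second partner, `C/[CH:3]=[CH:7]\C=O`, has a methyl group on C3 and a formyl group on C7. In the other member, `CC(C)/[CH:7]=[CH:3]\C`, an isopropyl group stands on C7 in place of the formyl group, and nothing else differs.

The reaction as drawn is `C[N-:9][N+:2]#[C:6]C(F)(F)F.C/[CH:3]=[CH:7]\C=O>>C[N:9]1[N:2]=[C:6](C(F)(F)F)[C@H:7](C=O)[C@@H:3]1C`. C6-C7 forms, N9-C3 forms, N2-C6 drops from a triple to a double bond, and C7-C3 drops to a single bond, which closes a five-membered ring. The group that was changed sits on C7, an atom that gains a bond.

The forecaster reasoned that a formyl group on the double bond would bring down the empty orbital of that partner and polarize it. The forecaster expected an isopropyl group to raise the same orbital and to offer no conjugation. It also expected the branched group on C7 to get in the way of the incoming C6. It concluded that the formyl member should have the lower barrier, and it guessed a figure for the gap.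

For all the energies here, the level is ωB97M-V/def2-TZVP//B3LYP-D3(BJ)/def2-SVP in the gas phase, the energies are given in electronic energy and a barrier is counted from the separated molecules, unless something else is named. The blind forecast that the formyl member would have the lower barrier holds: the barrier in electronic energy above the separated molecules at ωB97M-V/def2-TZVP//B3LYP-D3(BJ)/def2-SVP in the gas phase for the formyl member, 5.0 kcal/mol, is lower than that for the isopropyl member, 9.0 kcal/mol. On the size of the gap, the blind forecast of 5.0 kcal/mol for the gap by which the formyl member would lie below the other, both barriers taken in electronic energy above the separated molecules at ωB97M-V/def2-TZVP//B3LYP-D3(BJ)/def2-SVP in the gas phase, came out 1.0 kcal/mol too large, which counts as a hit. In the calculation, the barrier in electronic energy above the separated molecules at ωB97M-V/def2-TZVP//B3LYP-D3(BJ)/def2-SVP in the gas phase of the isopropyl member lies 4.0 kcal/mol above that of the formyl member.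

Now to the two transition states. In both members the reacting atoms form a ring of five atoms. In the formyl member the transition state is s-cis, with the oxygen of the carbonyl group on the same side of its bond to C7 as the double bond C7-C3. By bond order is meant the Wiberg bond order in the IAO basis, at B3LYP-D3(BJ)/def2-SVP.

The bond to ask about now is C6-C7, on the atom that carries the changed group, with N9-C3 as its partner in the ring closure. For the formyl member, N9-C3 and C6-C7 are about equally far along at the transition state of the formyl member. Turning to the other member, at the transition state of the isopropyl member, C6-C7 and N9-C3 are about equally far along. The two members are about the same in the mean share of their change in bond order that the two forming bonds have made, the share of its change in bond order that C6-C7 has made and the share of its change in bond order that N9-C3 has made, all at the transition state.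

As for how evenly the two new bonds come in, the synchronicity at the transition state of the isopropyl member, 0.97, is larger than that at the transition state of the formyl member, 0.91. On the position along the path, the transition state is early in both members.

The step ends at the ring products, `C[C@H]1[C@@H](C=O)C(C(F)(F)F)=NN1C` from the formyl member and `CC(C)[C@H]1C(C(F)(F)F)=NN(C)[C@H]1C` from the isopropyl member. Between these two end points, the reaction energy in electronic energy between the separate, relaxed molecules of the two sides at ωB97M-V/def2-TZVP//B3LYP-D3(BJ)/def2-SVP in the gas phase for the formyl member, -72.1 kcal/mol, is higher than that for the isopropyl member, -74.9 kcal/mol.

Finally, the barrier in electronic energy above the separated molecules at B3LYP-D3(BJ)/def2-SVP in the gas phase for the formyl member, 0.5 kcal/mol, is lower than that for the isopropyl member, 3.0 kcal/mol.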